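`CN(C)C(=O)C[C@:3]1([N:6](C)C)[N:7]=[N:9]1`

What happens at C3 and its two ring nitrogens in this step? Let us start with what sits there. C3 carries a dimethylamino group through N6, and it also bears a methylene that links it to a dimethylamide group. The step as drawn is `CN(C)C(=O)C[C@:3]1([N:6](C)C)[N:7]=[N:9]1>>CN(C)C(=O)C[C:3][N:6](C)C.[N:7]#[N:9]`. The step drawn here, read from left to right, is a loss of dinitrogen from a diazirine to a carbene.

The molecule on the left, `CN(C)C(=O)C[C:3]1([N:6](C)C)[N:7]=[N:9]1`, holds a three-membered ring. Its ring atoms are C3, N7 and N9. N7 and N9 carry no substituent, and each has C3 as its one partner besides the other nitrogen. The right side has two separate molecules. One is the carbene `C[N:6](C)[C:3]CC(=O)N(C)C`, in which C3 is drawn with two bonds. The other is dinitrogen, `[N:7]#[N:9]`, made up of N7 and N9. Two bonds break: C3-N7 and C3-N9. Both of them end at C3, so the ring opens at that one carbon and the two nitrogens depart as a pair. The right side draws no bond between atoms that were unbonded on the left. N7-N9 is drawn as a double bond in the ring and as a triple bond in dinitrogen. Every atom on both sides is drawn without a formal charge.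

In this class one molecule becomes two; each reaction energy is the difference between the separate, relaxed molecules of the two sides: what the product side has, less what the reactant side has; the geometries, the harmonic frequencies and the energies all come from one level, B3LYP-D3(BJ)/def2-SVP in the gas phase; free energies are for ideal gases at 298.15 K, each species at 1 atm. For this step the calculation gives a reaction energy of -16.8 kcal/mol in electronic energy and of -29.1 kcal/mol in free energy: its correction is -12.3 kcal/mol. By itself the entropy term is -10.7 kcal/mol: each of the two products has translation and rotation of its own, where the one reactant had a single share; zero-point energy and thermal enthalpy make up the other -1.6 kcal/mol of the correction. Class aside, over 8,144 computed steps in which one molecule becomes two, none larger than 24 non-hydrogen atoms, the correction has a median of -15.1 kcal/mol, and four in five lie between -17.1 kcal/mol and -13.3 kcal/mol; where no class is known, take 15.1 kcal/mol off the electronic reaction energy and keep a margin of 2.0 kcal/mol. That margin comes from the steps counted, most of which lose a small molecule, and does not hold for every class: many steps that split a molecule take off about 18 kcal/mol. In this one class 107 steps are counted: median correction -14.3 kcal/mol, four fifths of them between -14.8 kcal/mol and -12.9 kcal/mol; this step's own correction lies over that range. To estimate the reaction energy in free energy of a further step of this class, take 14.3 kcal/mol off its electronic reaction energy and allow 1.4 kcal/mol, that range's farthest reach from its median; a margin here is on the correction alone, not on the reaction energy's own accuracy. The coarser rule, worked on this step, gives -31.9 kcal/mol where the calculation has -29.1 kcal/mol: 2.8 kcal/mol apart, outside the coarser rule's margin of 2.0 kcal/mol. The class's rule, worked likewise: -16.8 kcal/mol less 14.3 kcal/mol gives -31.1 kcal/mol, 2.0 kcal/mol from the computed -29.1 kcal/mol, outside the class's margin of 1.4 kcal/mol; of the two the class's rule lands nearer. B3LYP-D3(BJ)/def2-SVP puts this step's electronic reaction energy too high: on the same geometries ωB97M-V/def2-TZVP gives -22.7 kcal/mol.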